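Seeing the structures, the forecaster judged the ring carbon that bears the chlorine to be poorly activated. The reaction as drawn is `c1c(COC(Cc2c3c(n(c2C)C(c2ccc(Cl)cc2)=O)c[c:3]([Cl:5])c(OC)c3)=O)cccc1.[c:2]1([O-:1])ccccc1>>O=C(n1c(c(CC(=O)OCc2ccccc2)c2cc(OC)[c:3]([O:1][c:2]3ccccc3)cc21)C)c1ccc(cc1)Cl.[Cl-:5]`. What happens here is an attack by an anionic nucleophile on a halogen-bearing aromatic carbon.

What did that judgment rest on? The forecaster reasoned that no nitro, cyano or carbonyl group stood directly ortho or para to C3. It argued that the aroyl group on nitrogen would withdraw electron density from the ring. The forecaster also reasoned that negative charge could hardly spread onto that carbonyl, because the nitrogen lay meta to C3. The neighbouring methoxy group was thought to disfavour charge build-up as well.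

How high should the barrier be? The forecaster judged the phenoxide a weak nucleophile with delocalized charge, and it reasoned that the new bond would bring little gain at first. In the gas phase the large substrate should bind the anion well, with contacts near the aroyl and ester groups. That binding should lower the electronic energy of the saddle point. Bringing two species together would cost free energy at standard pressure. The forecaster weighed that cost against the electronic barrier, and it concluded on one figure for the free energy barrier.

What should the two changing bonds look like? The forecaster expected C3-Cl5 to be clearly stretched at the saddle point. It reasoned that C3-O1 would be fairly short, because the poorly activated ring should need substantial bonding from the oxygen before chloride could leave.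

Now the calculation. A neural network potential named OrbMol v2 produced both energies and geometries. For all that comes next, barriers count from the separate molecules, as gas-phase free energy (low modes after Grimme, 1 atm and 298 K).

What does the attack cost? The calculation arrives at a 20.9 kcal/mol barrier for this step. The blind forecast of 27.0 kcal/mol for the barrier turned out 6.1 kcal/mol too high. The path was followed from a single initial conformer.

And the balance of the two sides? The reaction as a whole comes with a -13.9 kcal/mol reaction energy, between the isolated, relaxed molecules of the two sides.

What of the breaking bond? Here Wiberg bond orders and charges were taken from GFN2-xTB. The substrate carries C3-Cl5 of length 1.74 Å at the path's reactant end, and next comes a C3-Cl5 distance of 1.80 Å in the transition structure. The forecast of 2.10 Å for C3-Cl5 proved 0.30 Å too long. Beside that length stands a bond order of 0.89 for C3-Cl5.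

What of the oxygen? Within the phenoxide part the saddle point shows a bond order of 1.18 for C2-O1, and toward the ring carbon it shows a bond order of 0.51 for C3-O1. The finished ether linkage has C3-O1 at 1.39 Å in the path's last minimum. The forming bond shows a C3-O1 length of 1.77 Å at the transition state. The guess of 1.80 Å for C3-O1 lay 0.03 Å too long. The potential was built to copy ωB97M-V with def2-TZVPD. To agree with DFT on steps of this kind, the energy of the saddle point was lowered by three tenths of a kcal/mol.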